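In `c1coc(-c2cn[c:5]([N:9]=[N+:1]=[N-:2])[n:8]c2)c1>>c1coc(-c2cn[c:5]3[n:9][n:1][n:2][n:8]3c2)c1` the bond to be made is N8-N2, and the drawn structures show no bond to be broken. The reactant is a pyrimidine ring with two substituents: an azide on C5 and a furan ring on the ring carbon across from C5. C5 stands between two ring nitrogens, N8 and an unlabelled one. The azide is a chain of three nitrogens, joined to C5 through N9 and running on to N1 and N2. As drawn, N1 bears a positive formal charge and N2 a negative one, while N8 bears none. Read along the bonds, N8, C5, N9, N1 and N2 form an open chain of five atoms, so a bond between its two ends closes a five-membered ring. That ring is the tetrazole of the product, fused to the six-membered ring through the atoms C5 and N8, which both rings share. N8 now has three ring bonds: to C5, to N2 and to its neighbouring ring carbon. The formal charges of the azide are gone from the drawing, and every atom of the reactant stays in the product, so the two structures are isomers. Drawn with localised bonds, the product has a double bond at C5-N9, so C5-N9 gains double-bond character. The same drawing has a double bond at N1-N2, as the azide has, so the drawn structures alone show no change there. The furan ring and its link to the pyrimidine ring carry no labels and appear unchanged on both sides. The question now is how high the barrier to this ring closure stands.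

Energies are electronic, at B3LYP-D3(BJ)/def2-SVP; the barrier is counted from the minimum at the reactant end of the path; each number in a solvent rests on single points at the gas-phase geometries and is set against the gas phase; 0.5 kcal/mol or less counts as about the same. For the closure of N8-N2, the calculation arrives at a barrier of 24.8 kcal/mol in the gas phase. The conductor-like model lowers the barrier by 1.9 kcal/mol in acetonitrile and lowers it by 1.0 kcal/mol in toluene. The two ends of this path are the azide and the fused product as drawn above. SMD lowers the barrier by 2.8 kcal/mol in acetonitrile and lowers it by 1.6 kcal/mol in toluene. For acetonitrile SMD leaves the barrier 0.9 kcal/mol below the conductor-like model's, the larger of the two gaps between the models. The charges are IAO charges. The labelled atoms are C5, the ring carbon bearing the azide, N8, the ring nitrogen beside it, and N9, N1 and N2, the azide nitrogens counted outward from C5; at them N8-N2 forms, C5-N9 gains double-bond character, N9-N1 drops from a double to a single bond when drawn with localised bonds, and N1-N2 changes its bond order. Signs aside, the labelled atoms bear 0.38 e less charge at the transition state than at the reactant end of the path. Of every 100 steps computed alike whose labelled atoms bear over 0.10 e less charge, signs aside, at the transition state, acetonitrile in the conductor-like model lowers the barrier in 31, leaves it about the same in 36 and raises it in 33: this step is one of the 31 with the lower barrier; in SMD acetonitrile lowers this step's barrier.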